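`CO/[CH:5]=[CH:4]\[CH:9]=[CH2:6].N#C[C:8]#[C:2]C#N>>CO[C@H:5]1[CH:4]=[CH:9][CH2:6][C:8](C#N)=[C:2]1C#N`

`CC(=O)O/[CH:5]=[CH:4]\[CH:9]=[CH2:6].N#C[C:8]#[C:2]C#N>>CC(=O)O[C@H:5]1[CH:4]=[CH:9][CH2:6][C:8](C#N)=[C:2]1C#N`

As drawn, from left to right, either reaction is a Diels-Alder reaction with an alkyne as the dienophile.

The methoxy member and the acetoxy member share one alkyne, dicyanoacetylene, with the triple bond C8-C2 at its centre and a cyano group on each of these two atoms. They also share the carbon skeleton of the diene, a chain running C5, C4, C9, C6, with double bonds C5-C4 and C9-C6, a single bond C4-C9, and a methylene end at C6. In both reactions two bonds form: C6-C8 and C5-C2. No bond is drawn as breaking outright. Across the drawn reaction, C5-C4 drops to a single bond, C6-C9 drops to a single bond, C4-C9 rises to a double bond, and C8-C2 goes from triple to double. The one change is the group on C5: a methoxy group in the methoxy member, an acetoxy group in the acetoxy member. Each is attached through its oxygen, on the same side of the C5-C4 double bond as C9, and C5 is an atom that gains a new bond, C5-C2. The products are six-membered rings with double bonds C4-C9 and C8-C2, a cyano group on each of C8 and C2, and a methylene at C6. C5 is now a stereocentre, drawn as one enantiomer, and carries the methoxy or acetoxy group.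

For either member a barrier is the height above the separated molecules; both levels are asked on one set of geometries, optimised at B3LYP-D3(BJ)/def2-SVP; gaps of 1.0 kcal/mol or less are left uncalled; the numbers compared are electronic energies in the gas phase.

The methoxy member's barrier stands at 14.2 kcal/mol and the acetoxy member's at 19.2 kcal/mol at M06-2X/def2-TZVP: the methoxy member has the lower one, by 5.0 kcal/mol.

For the methoxy member the barrier at ωB97M-V/def2-TZVP is 14.5 kcal/mol, for the acetoxy member it is 19.0 kcal/mol; between the two lies a gap of 4.5 kcal/mol, the methoxy member being the lower.

The change from M06-2X/def2-TZVP to ωB97M-V/def2-TZVP moves the methoxy member's barrier by +0.3 kcal/mol and the acetoxy member's by -0.2 kcal/mol; taken as the acetoxy member's barrier less the methoxy member's, the gap is +5.0 kcal/mol at M06-2X/def2-TZVP and +4.5 kcal/mol at ωB97M-V/def2-TZVP, a move of 0.5 kcal/mol.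

Among 67 counted pairs that 89 reactions of the class form, a gap moves by 0.2 kcal/mol in the median where a barrier moves by 0.3 kcal/mol (sizes alone), and by 0.3 kcal/mol or less in eight pairs of ten; counted over the 41 pairs whose gap is called at M06-2X/def2-TZVP: the same order at ωB97M-V/def2-TZVP in 39, the other order in none, too close to call in 2; this pair is among those counted.

For a further pair of this class, carry the gap over from M06-2X/def2-TZVP to ωB97M-V/def2-TZVP unchanged and allow 0.3 kcal/mol, which covers eight cases of ten; a single barrier moves further, though by less than twice as much: 0.3 kcal/mol in the median against 0.2 kcal/mol; how true either level is lies outside these numbers.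

The gap of this pair moves by 0.5 kcal/mol, which lies beyond the 0.3 kcal/mol of eight in ten; the pair's order holds: the methoxy member has the lower barrier at M06-2X/def2-TZVP and at ωB97M-V/def2-TZVP.

How often such an estimate holds was counted on some computed cases of the class; for further cases it may hold less often.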